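`c1cncc([C:1]2=[CH:6][CH2:9]C[CH2:3]2)c1`

The reactant is a cyclopentene that carries a pyridine ring as its one substituent. That pyridine ring sits on C1, an alkene carbon, and the other alkene carbon, C6, bears a single hydrogen. C3, the ring methylene bonded to C1, holds H3; C9, the ring methylene bonded to C6, holds H9. Both methylene carbons are allylic as drawn, and each carries one further hydrogen. The reaction as drawn is `c1cncc([C:1]2=[CH:6][CH2:9]C[CH2:3]2)c1>>c1cncc([C:1]2=[CH:3]C[CH:9]=[CH:6]2)c1.[H][H]`. As drawn, from left to right, this step is a loss of dihydrogen from a five-membered ring (a 1,4-elimination across the ring). The product side holds two molecules: the cyclopentadiene `[CH:9]1=[CH:6][C:1](c2cccnc2)=[CH:3]C1` and dihydrogen `[H][H]`. Dihydrogen consists of H3 and H9, joined by H3-H9, the one bond that forms. These two hydrogens stand on C3 and C9 in the reactant, two carbons that share no bond in the drawing. Two bonds break, H3-C3 and C9-H9, which leaves one hydrogen on each of these carbons. Within the ring, C3-C1 rises to a double bond, C6-C9 rises to a double bond, and C1-C6 drops to a single bond. The four diene carbons of the product run C3, C1, C6, C9, and the pyridine ring stands on C1, an inner carbon of that chain. In this class one molecule becomes two; the level is B3LYP-D3(BJ)/def2-SVP in the gas phase, for geometries and harmonic frequencies too; the two reaction energies told here are taken between the separate, relaxed molecules of the two sides, as the product side's energy less the reactant side's. This step's reaction energy: 33.4 kcal/mol in electronic energy, 24.4 kcal/mol with zero-point energy; the correction is -9.0 kcal/mol. Every vibration keeps some energy even at absolute zero, its zero-point energy; where one molecule splits, some of its vibrations turn into translation and rotation of the two parts, which takes from the product side's zero-point energy. Class aside, over 8,144 computed steps in which one molecule becomes two, none larger than 24 non-hydrogen atoms, the corrections have their median at -3.8 kcal/mol; -5.0 kcal/mol to -2.4 kcal/mol holds four in five; for any such step of a class not counted here: take 3.8 kcal/mol off its electronic reaction energy; margin 1.4 kcal/mol. The 210 steps counted for this class have their median correction at -7.7 kcal/mol, and four in five of the corrections lie between -8.9 kcal/mol and -7.6 kcal/mol; this step's own correction lies under that range. Knowing the class sharpens the estimate: take 7.7 kcal/mol off the electronic reaction energy of a further step to reach the one with zero-point energy, margin 1.2 kcal/mol (how far that range reaches from its median); the margins told here describe the correction's spread, not the reaction energy's accuracy. This step by the coarser rule: 29.6 kcal/mol, against 24.4 kcal/mol from the calculation, a gap of 5.2 kcal/mol, outside that rule's margin of 1.4 kcal/mol. With the class known, 33.4 kcal/mol less 7.7 kcal/mol comes to 25.7 kcal/mol, which leaves 1.3 kcal/mol to the computed 24.4 kcal/mol, outside the class's margin of 1.2 kcal/mol; here the class's rule comes nearer.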